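`C=C[C:5]#[N+:7][O-:9].CO[C:3]#[CH:2]`

What has to happen to C5-C2 and O9-C3 in `C=C[C:5]#[N+:7][O-:9].CO[C:3]#[CH:2]>>C=C[c:5]1[n:7][o:9][c:3](OC)[cH:2]1`?

The step drawn here, read from left to right, is a 1,3-dipolar cycloaddition of a nitrile oxide to an alkyne.

Which molecules take part? In `C=C[C:5]#[N+:7][O-:9]`, the nitrile oxide, N7 carries a formal positive charge and O9 a formal negative charge. The alkyne `C#COC` is methoxyacetylene. The product `C=Cc1cc(OC)on1` is an isoxazole, a five-membered ring with no formal charges.

Which bonds are new? Two bonds form. C5-C2 joins the nitrile oxide carbon to the terminal alkyne carbon, and O9-C3 joins the nitrile oxide oxygen to the other alkyne carbon.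

Which bonds are gone? None breaks outright. C5-N7 and C2-C3 are triple bonds on the reactant side and ring bonds on the product side, and each pair of atoms stays bonded.

What sits at the reacting atoms? C5 bears the vinyl group, C3 bears the methoxy group, and C2 bears a hydrogen.

For both reaction energies the reactant side's energy is taken off the product side's: a difference between the separate, relaxed molecules of the two sides; throughout this class two molecules become one; geometries, harmonic frequencies and energies are all computed at B3LYP-D3(BJ)/def2-SVP in the gas phase; each species counts as an ideal gas at 1 atm, 298.15 K.

In electronic energy the reaction energy is -90.2 kcal/mol, in free energy -71.9 kcal/mol: this step's correction comes to +18.3 kcal/mol.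

+14.9 kcal/mol is the entropy term by itself: two freely moving molecules have become one, which trades translation and rotation for vibration; the rest of the correction, +3.4 kcal/mol, is zero-point energy and thermal enthalpy.

Class aside, over 22,021 computed steps in which two molecules become one, none larger than 28 non-hydrogen atoms, the middle one of the corrections is +18.1 kcal/mol; four in five stay between +16.1 kcal/mol and +19.7 kcal/mol; for a step whose class is not counted, that gives: electronic reaction energy plus 18.1 kcal/mol, margin 2.0 kcal/mol. That count is mostly of cycloadditions, though, and a whole class of any kind can lie outside its margin, often at about 15 kcal/mol.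

+18.6 kcal/mol is the median correction of 231 counted steps of this one class; four in five of them lie from +17.1 kcal/mol to +20.4 kcal/mol; the step told here stands inside that range.

To estimate the reaction energy in free energy of a further step of this class, add 18.6 kcal/mol to its electronic reaction energy and allow 1.8 kcal/mol, as far as that range reaches from the median; the margins told here describe the correction's spread, not the reaction energy's accuracy.

This step by the coarser rule: -72.1 kcal/mol, against -71.9 kcal/mol from the calculation, a gap of 0.2 kcal/mol, inside that rule's margin of 2.0 kcal/mol.

With the class known, -90.2 kcal/mol plus 18.6 kcal/mol comes to -71.6 kcal/mol, which leaves 0.3 kcal/mol to the computed -71.9 kcal/mol, inside the class's margin of 1.8 kcal/mol; on this step the rule by the count of molecules is the closer of the two.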